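`COC(=O)[N:9]=[N+:5]=[N-:4].COB(OC)/[CH:3]=[CH:7]/C`

Five atoms make the ring in which the bonds change: N9, N5, N4, C3 and C7. I write the step down as drawn: `COC(=O)[N:9]=[N+:5]=[N-:4].COB(OC)/[CH:3]=[CH:7]/C>>COB(OC)[C@@H:3]1[N:4]=[N:5][N:9](C(=O)OC)[C@H:7]1C`. The step drawn here, read from left to right, is a 1,3-dipolar cycloaddition of an azide to an alkene. N9 carries the ester group. C3 carries the boron with its two methoxy groups. C7 carries the methyl group. Two bonds form: N9-C7 and N4-C3. C7-C3 drops to a single bond. N9-N5 drops to a single bond too.

How high is the barrier of this step? Which kind of energy do I quote? From where do I count it? I fix my convention now. The setting, unless another is named: electronic energy, ωB97M-V/def2-TZVP//B3LYP-D3(BJ)/def2-SVP, the gas phase, with a barrier measured from the separated molecules.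

The calculation gives this step a 17.1 kcal/mol barrier above the separated molecules, in electronic energy at ωB97M-V/def2-TZVP//B3LYP-D3(BJ)/def2-SVP in the gas phase. I go one kind of energy further and reach an 18.0 kcal/mol barrier above the separated molecules, in electronic energy with zero-point energy at ωB97M-V/def2-TZVP//B3LYP-D3(BJ)/def2-SVP in the gas phase. The thermal correction brings me to a 17.6 kcal/mol barrier above the separated molecules, in enthalpy at ωB97M-V/def2-TZVP//B3LYP-D3(BJ)/def2-SVP in the gas phase.

Now I turn to free energy. The free energy of activation is the gap in Gibbs free energy between the saddle point and its starting state, the quantity that enters the rate constant. The harmonic treatment yields a 30.5 kcal/mol barrier above the separated molecules, in free energy (harmonic, 1 atm) at ωB97M-V/def2-TZVP//B3LYP-D3(BJ)/def2-SVP in the gas phase. I change the treatment of the low modes and get a 31.9 kcal/mol barrier above the separated molecules, in free energy (low modes after Grimme, 1 atm) at ωB97M-V/def2-TZVP//B3LYP-D3(BJ)/def2-SVP in the gas phase. Then I change the standard state and arrive at a 30.0 kcal/mol barrier above the separated molecules, in free energy (low modes after Grimme, 1 M) at ωB97M-V/def2-TZVP//B3LYP-D3(BJ)/def2-SVP in the gas phase. The harmonic treatment on that standard state yields a 28.6 kcal/mol barrier above the separated molecules, in free energy (harmonic, 1 M) at ωB97M-V/def2-TZVP//B3LYP-D3(BJ)/def2-SVP in the gas phase.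

Next I move the zero. The two molecules can also start as a complex. The computed step then has a 23.0 kcal/mol barrier above the complex of the two partners, in electronic energy at ωB97M-V/def2-TZVP//B3LYP-D3(BJ)/def2-SVP in the gas phase. The free energy from the same start comes to a 23.7 kcal/mol barrier above the complex of the two partners, in free energy (low modes after Grimme, 1 M) at ωB97M-V/def2-TZVP//B3LYP-D3(BJ)/def2-SVP in the gas phase.

How far apart do the two zeros lie? Counted from the complex of the two partners the barrier in electronic energy at B3LYP-D3(BJ)/def2-SVP in the gas phase is 9.5 kcal/mol higher than counted from the separated molecules. Keep basis-set superposition in mind: with a double-zeta basis, partners that sit close use each other's basis functions, so the complex and the saddle point both come out a few kcal/mol too low relative to the separated molecules.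

Now I go to the product end of the path. The step has a -20.1 kcal/mol reaction energy between the minima at the two ends of the path, in electronic energy at B3LYP-D3(BJ)/def2-SVP in the gas phase. The step also has a -24.9 kcal/mol reaction energy between the minima at the two ends of the path, in electronic energy at ωB97M-V/def2-TZVP//B3LYP-D3(BJ)/def2-SVP in the gas phase.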